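`O=[CH:8][NH:5][CH:4]1CC1`

I start with the ring in which the bonds change. At the saddle point the reacting atoms form a ring of four atoms: H4, C4, N5 and C8. I trace it on the labelled reactant `O=[CH:8][NH:5][CH:4]1CC1`. C4 is a carbon of the cyclopropane ring and it carries H4. C4 is bonded to N5. N5 is bonded to C8, the formyl carbon. H4 and C8 have no bond between them yet. That is the gap the ring has to bridge.

Now the changes, one at a time. C4-H4 breaks. C8-H4 forms. C8-N5 breaks. N5-C4 rises to a double bond. I check this against the products. The formyl carbon leaves with H4 as `C=O`. What remains is `N=C1CC1`, an imine that keeps the three-membered carbon ring. The atoms balance. I move on.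

The energies need a convention, and I fix it now: barriers are counted from the minimum at the reactant end of the path; unless something else is named they are given in electronic energy, in the gas phase, at B3LYP-D3(BJ)/def2-SVP. That same level is the one at which the saddle point and the minima on both sides were optimised. Every other level is a single point on those geometries.

What is open? How high is the climb at the geometry's own level? What do the other levels give for it? How does the reaction energy come out at each of them? By how much does each change of level move the barrier?

Now the barriers. In the calculation, the barrier in electronic energy above the minimum at the reactant end of the path in the gas phase, always with the saddle point and the minima on both sides as optimised at B3LYP-D3(BJ)/def2-SVP, comes to 95.9 kcal/mol at B3LYP-D3(BJ)/def2-SVP, 95.9 kcal/mol at B3LYP/def2-SVP, 96.9 kcal/mol at M06-2X/def2-TZVP and 96.1 kcal/mol at ωB97M-V/def2-TZVP.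

Next the reaction energies, same order of levels. The geometry's own level yields a reaction energy of 48.2 kcal/mol in electronic energy between the minima at the two ends of the path at B3LYP-D3(BJ)/def2-SVP in the gas phase. With the dispersion term left off I get a reaction energy of 47.7 kcal/mol in electronic energy between the minima at the two ends of the path at B3LYP/def2-SVP//B3LYP-D3(BJ)/def2-SVP in the gas phase. The third level returns a reaction energy of 48.0 kcal/mol in electronic energy between the minima at the two ends of the path at M06-2X/def2-TZVP//B3LYP-D3(BJ)/def2-SVP in the gas phase. The fourth has a reaction energy of 47.0 kcal/mol in electronic energy between the minima at the two ends of the path at ωB97M-V/def2-TZVP//B3LYP-D3(BJ)/def2-SVP in the gas phase.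

Now the shifts against the geometry's own level. As for the dispersion term, at B3LYP-D3(BJ)/def2-SVP, in electronic energy, the D3(BJ) dispersion term moves the barrier, counted from the minimum at the reactant end of the path, by 0.0 kcal/mol, which counts as about the same. Then the next level in line: in electronic energy in the gas phase, the change from B3LYP-D3(BJ)/def2-SVP to M06-2X/def2-TZVP//B3LYP-D3(BJ)/def2-SVP moves the barrier, counted from the minimum at the reactant end of the path, by 0.9 kcal/mol, which counts as about the same. One level is left, and in electronic energy in the gas phase, the change from B3LYP-D3(BJ)/def2-SVP to ωB97M-V/def2-TZVP//B3LYP-D3(BJ)/def2-SVP moves the barrier, counted from the minimum at the reactant end of the path, by 0.2 kcal/mol, which counts as about the same.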